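Which bonds are made and broken in `O=[N+]([O-])c1cccc([C:5]2=[C:2](Cl)[CH2:9][O:1][C:8](=O)[CH2:3]2)c1>>O=[C:8]=[O:1].O=[N+]([O-])c1cccc([C:5](=[CH2:3])[C:2](Cl)=[CH2:9])c1`?

As drawn, from left to right, this step is a retro-hetero-Diels-Alder loss of carbon dioxide from a 3,6-dihydro-2-pyranone to a diene.

Two bonds break, C3-C8 and C9-O1, and no bond forms between atoms that are apart in the reactant. The reactant `O=[C:8]1[CH2:3][C:5](c2cccc([N+](=O)[O-])c2)=[C:2](Cl)[CH2:9][O:1]1` is a six-membered ring of O1, C8, C3, C5, C2 and C9, closed as a cyclic ester: C8 is the carbonyl carbon, with its exocyclic oxygen, and it is bonded to the ring oxygen O1 and to C3. C3 and C9 are both methylene carbons; C3 lies between C8 and C5, C9 between C2 and O1. The ring's one carbon-carbon double bond joins C5 and C2. C5 carries the phenyl ring, whose nitro group stands meta to that link, and C2 carries the chlorine. Breaking C3-C8 and C9-O1 cuts the ring in two places, and the unit made of C8, O1 and the exocyclic oxygen leaves as carbon dioxide `O=[C:8]=[O:1]`. O1-C8 rises to a double bond, and C8 bears two double bonds to oxygen in that product. The other product is the diene `[CH2:9]=[C:2](Cl)[C:5](=[CH2:3])c1cccc([N+](=O)[O-])c1`, a chain C3, C5, C2, C9 with C3 and C9 at its ends. C3-C5 and C2-C9 each rise to a double bond, and C5-C2 drops to a single bond.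

The structures are the gas-phase ones throughout, and a solvent model is laid on them in single-point calculations; one level serves throughout, B3LYP-D3(BJ)/def2-SVP, and the energies are electronic; every barrier is taken from the reactant at its lowest located minimum. In the gas phase this step's barrier is 39.9 kcal/mol; in a conductor-like polarizable continuum model of toluene it is 39.2 kcal/mol; the shift with the change of medium is -0.7 kcal/mol. In the class as counted, 493 steps, this change of medium moves the barrier by -1.2 kcal/mol in the median; -2.2 kcal/mol to -0.4 kcal/mol covers eight of ten steps; this step belongs to those counted and lies within that span. Turning to a further step of this class, the class's rule gives that step's barrier in the conductor-like model of toluene as the one in the gas phase less 1.2 kcal/mol, the margin being 1.0 kcal/mol (so far does the span reach from its median); no error of a continuum model is in that margin, only the spread of the shift; the margin of this class is larger than half of its median shift (1.0 kcal/mol against 1.2 kcal/mol): in eight of ten counted steps the barrier shifts the same way, by -2.2 kcal/mol at one end and -0.4 kcal/mol at the other. Carried out on this step, the rule gives 39.9 kcal/mol less 1.2 kcal/mol, that is 38.7 kcal/mol; the barrier computed in the conductor-like model of toluene is 39.2 kcal/mol; the two lie 0.5 kcal/mol apart, inside the margin; without the 1.2 kcal/mol of the rule the gap is 0.7 kcal/mol.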